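`C=[CH:8][NH:6][C:4](=C)[O:2]O`

Both reactants share one skeleton, a nitrogen N6 that carries a vinyl group through C8 and an oxygen-bearing alkene carbon C4. The oxygen on C4 is O2. In the hydroxy member, `C=[CH:8][NH:6][C:4](=C)[O:2]O`, O2 carries a hydroxy group; in the hydrogen member, `C=[CH:8][NH:6][C:4](=C)[OH:2]`, it carries a hydrogen atom. The varied group thus sits directly on an atom that gains one bond and gives up another. Read from reactant to products, C8-O2 forms, N6-C8 breaks and C4-O2 breaks, and the reacting atoms C8, O2, C4 and N6 make up a ring of four atoms at the transition state. The hydroxy member gives `C=COO` and the hydrogen member gives `C=CO`, and each gives `C=C=N` as the second product.

From the structures alone, the forecaster reasoned that the lone pairs of O2 would be conjugated with the double bond at C4 and with the nitrogen beyond it. It reasoned that an oxygen bearing only hydrogen should donate strongly into that arrangement, while an oxygen next to a second oxygen should donate poorly. The forecaster concluded that the hydroxy reactant would be the less stabilised one, and that its C4-O2 bond would be weaker. It also thought that an oxygen flanked by another oxygen would form the new bond to C8 more willingly in a cyclic arrangement. The forecaster therefore expected the hydroxy member to have the lower barrier, by a small but clear margin.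

For the energies that follow, the level is B3LYP-D3/TZVP in the gas phase and the energies are given in electronic energy, unless something else is named; a barrier is counted from the reactant as the data set optimised it on its own. The energies are the RGD1 data set's own, at B3LYP-D3/TZVP; the set assigned each saddle point to its reaction with a trained classifier and reports no path followed from any of them at a DFT level; bond orders and charges are ours, at B3LYP-D3(BJ)/def2-SVP on the data set's geometries. On which member comes out below: the blind forecast that the hydroxy member would have the lower barrier holds: the barrier in electronic energy at B3LYP-D3/TZVP in the gas phase (above the reactant as the data set optimised it on its own) for the hydroxy member, 80.4 kcal/mol, is lower than that for the hydrogen member, 88.6 kcal/mol. The barrier in electronic energy at B3LYP-D3/TZVP in the gas phase (above the reactant as the data set optimised it on its own) of the hydroxy member lies 8.2 kcal/mol below that of the hydrogen member. As for the size of that difference, the blind forecast of 2.0 kcal/mol for the gap by which the hydroxy member would lie below the other, both barriers taken in electronic energy at B3LYP-D3/TZVP in the gas phase (above the reactant as the data set optimised it on its own), came out 6.2 kcal/mol too small.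

The two transition states can then be set side by side, bond by bond; bond orders are Wiberg bond orders in the IAO basis, at B3LYP-D3(BJ)/def2-SVP on the data set's geometries. The group stands on O2, and the bonds to ask about are those of O2 and the one that C8 gives up. In the calculation, the two members are about the same in the mean share of their change in bond order that the three forming and breaking bonds have made, the share of its change in bond order that C8-O2 has made, the share of its change in bond order that N6-C8 has made, the share of its change in bond order that C4-O2 has made and the synchronicity, all at the transition state. On the position of the saddle point between the two sides, the transition state is central in both members. Each member also has a finding of its own. N6-C8 and C8-O2 are about equally far along at the transition state of the hydroxy member. At the transition state of the hydrogen member, N6-C8 is further along than C4-O2. What remains is the energy of the product side, where the varied group ends up on the vinyl fragment: the reaction energy in electronic energy at B3LYP-D3/TZVP in the gas phase (between the molecules of the two sides, each as the data set optimised it on its own) for the hydrogen member, 27.5 kcal/mol, is higher than that for the hydroxy member, 23.9 kcal/mol.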